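Notes to self on this step. Start with the groups in `C[C:2]1=[N+:9]([O-:8])CCC1.C/[CH:7]=[CH:4]/C=O>>C[C@@:2]12CCC[N:9]1[O:8][C@H:7](C)[C@H:4]2C=O`. C2 carries a methyl group and sits in a five-membered ring with N9 and three methylene carbons. C2 is doubly bonded to N9, which has a formal plus charge and bears O8 with a formal minus charge. On the other partner, C7 carries a methyl group, C4 carries the formyl group, and the two share a double bond. Two bonds form, C2-C4 and O8-C7. C2-N9 drops to a single bond, and so does C4-C7. A second five-membered ring closes through C2, C4, C7, O8 and N9, and C2 ends up quaternary, bonded to the methyl carbon, a ring methylene, N9 and C4.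

The step drawn here, read from left to right, is a 1,3-dipolar cycloaddition of a nitrone to an alkene.

The forecaster reasoned that trading two pi bonds for two sigma bonds should make the step strongly downhill. It thought the new ring and the quaternary carbon at C2 would spend part of that gain. The forecaster concluded that the step should release less than an unhindered case would. The methyl group on C2 was expected to slow the approach somewhat. The forecaster judged that the forming quaternary centre would put the barrier above that of an unsubstituted pair of partners.

How high is the climb, then? Convention for everything below: unless something else is named, an energy here is an electronic energy at ωB97M-V/def2-TZVP on geometries from B3LYP-D3(BJ)/def2-SVP in the gas phase and a barrier is counted from the separated molecules. This exo saddle point, with the formyl group s-trans to the reacting double bond beside it, has a barrier of 8.7 kcal/mol at ωB97M-V/def2-TZVP//B3LYP-D3(BJ)/def2-SVP in the gas phase, in electronic energy, above the separated molecules. The blind forecast of 15.0 kcal/mol for the barrier in electronic energy above the separated molecules at ωB97M-V/def2-TZVP//B3LYP-D3(BJ)/def2-SVP in the gas phase came out 6.3 kcal/mol too high.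

Now the same saddle point in other kinds of energy. Zero-point energy is the vibrational energy that a molecule keeps even in its lowest vibrational state. Counting it in, the saddle point has a barrier of 10.9 kcal/mol at ωB97M-V/def2-TZVP//B3LYP-D3(BJ)/def2-SVP in the gas phase, in electronic energy with zero-point energy, above the separated molecules. Enthalpy comes next, with a barrier of 9.8 kcal/mol at ωB97M-V/def2-TZVP//B3LYP-D3(BJ)/def2-SVP in the gas phase, in enthalpy, above the separated molecules. Free energy in the harmonic treatment gives a barrier of 24.8 kcal/mol at ωB97M-V/def2-TZVP//B3LYP-D3(BJ)/def2-SVP in the gas phase, in free energy (harmonic, 1 atm), above the separated molecules. With the low modes handled after Grimme, the figure is a barrier of 25.1 kcal/mol at ωB97M-V/def2-TZVP//B3LYP-D3(BJ)/def2-SVP in the gas phase, in free energy (low modes after Grimme, 1 atm), above the separated molecules. The other standard state has a barrier of 22.9 kcal/mol at ωB97M-V/def2-TZVP//B3LYP-D3(BJ)/def2-SVP in the gas phase, in free energy (harmonic, 1 M), above the separated molecules. Its counterpart for the low modes is a barrier of 23.2 kcal/mol at ωB97M-V/def2-TZVP//B3LYP-D3(BJ)/def2-SVP in the gas phase, in free energy (low modes after Grimme, 1 M), above the separated molecules.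

Then the level of theory, on unchanged geometries. With the saddle point and the minima on both sides kept as optimised at B3LYP-D3(BJ)/def2-SVP, the barrier in electronic energy above the separated molecules in the gas phase comes to 5.5 kcal/mol at B3LYP-D3(BJ)/def2-SVP, 16.1 kcal/mol at B3LYP/6-31G(d), 7.3 kcal/mol at M06-2X/6-311+G(d,p), 11.8 kcal/mol at ωB97X-D/def2-TZVP and 8.7 kcal/mol at ωB97M-V/def2-TZVP. Now the shifts, one at a time, against the level that made the geometries. From B3LYP-D3(BJ)/def2-SVP to B3LYP/6-31G(d)//B3LYP-D3(BJ)/def2-SVP the barrier, counted from the separated molecules, rises by 10.6 kcal/mol; both barriers are in electronic energy in the gas phase. Next, from B3LYP-D3(BJ)/def2-SVP to M06-2X/6-311+G(d,p)//B3LYP-D3(BJ)/def2-SVP the barrier, counted from the separated molecules, rises by 1.8 kcal/mol; both barriers are in electronic energy in the gas phase. And from B3LYP-D3(BJ)/def2-SVP to ωB97X-D/def2-TZVP//B3LYP-D3(BJ)/def2-SVP the barrier, counted from the separated molecules, rises by 6.3 kcal/mol; both barriers are in electronic energy in the gas phase.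

Where does the step lead? The calculation finds a reaction energy of -6.6 kcal/mol at B3LYP-D3(BJ)/def2-SVP in the gas phase, in electronic energy, between the minima at the two ends of the path. The step has a reaction energy of -15.3 kcal/mol at ωB97M-V/def2-TZVP//B3LYP-D3(BJ)/def2-SVP in the gas phase, in electronic energy, between the minima at the two ends of the path. The molecules show a reaction energy of -26.2 kcal/mol at ωB97M-V/def2-TZVP//B3LYP-D3(BJ)/def2-SVP in the gas phase, in electronic energy, between the separate, relaxed molecules of the two sides. The blind forecast of -28.0 kcal/mol for the reaction energy in electronic energy between the separate, relaxed molecules of the two sides at ωB97M-V/def2-TZVP//B3LYP-D3(BJ)/def2-SVP in the gas phase came out 1.8 kcal/mol too low, which counts as a hit.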